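`COC(=O)[CH:5]=[N+:4]=[N-:7].COC(=O)C[C:3]#[CH:8]>>COC(=O)C[C:3]1=[CH:8][N:7]=[N:4][C@@H:5]1C(=O)OC`

`CC[CH:5]=[N+:4]=[N-:7].COC(=O)C[C:3]#[CH:8]>>CC[C@@H:5]1[N:4]=[N:7][CH:8]=[C:3]1CC(=O)OC`

The two reactions drawn here belong to one class: read from left to right, each is a 1,3-dipolar cycloaddition of a diazo compound to an alkyne.

Same in the methoxycarbonyl member and the ethyl member: the partner, a terminal alkyne. Its inner carbon C3 carries a methylene linked to a methyl ester, and its end carbon C8 carries one hydrogen. Same too: the diazo unit, with C5 bonded to N4 and N4 bonded to N7, the formal plus on N4 and the formal minus on N7. Two bonds form in each reaction, C5-C3 and N7-C8, and no bond breaks as drawn. C5-N4 drops to a single bond. C3-C8 is a triple bond in the alkyne and a double bond in the ring.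

The changed group sits on C5, an atom that gains a bond. In the methoxycarbonyl member, C5 carries the methoxycarbonyl group: the dipole is methyl diazoacetate. In the ethyl member, C5 carries an ethyl group: the dipole is diazopropane. C5 has one hydrogen in both.

Products: a ring of five atoms, C3, C8, N7, N4 and C5, with N4 double-bonded to N7. C5 is the saturated ring carbon and holds the changed group, and the methylene ester arm stays on C3.

The energies in both media rest on the geometries optimised in the gas phase; either member's barrier starts from the separated molecules; the numbers compared are electronic energies at B3LYP-D3(BJ)/def2-SVP; a gap is called only where it is larger than 1.0 kcal/mol.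

In the gas phase the calculation gives 11.6 kcal/mol for the methoxycarbonyl member and 10.5 kcal/mol for the ethyl member: the ethyl member has the lower one, by 1.1 kcal/mol.

For the methoxycarbonyl member the barrier in a conductor-like polarizable continuum model of toluene is 13.7 kcal/mol, for the ethyl member it is 12.0 kcal/mol; the ethyl member's is the lower by 1.7 kcal/mol.

The barriers move by +2.1 kcal/mol for the methoxycarbonyl member and by +1.5 kcal/mol for the ethyl member between the gas phase and the conductor-like model of toluene; the gap between the two, counted as the ethyl member's barrier less the methoxycarbonyl member's, changes from -1.1 kcal/mol to -1.7 kcal/mol, by 0.6 kcal/mol.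

Among 326 counted pairs that 312 reactions of the class form, a gap moves by 0.3 kcal/mol in the median where a barrier moves by 0.9 kcal/mol (sizes alone), and by 0.7 kcal/mol or less in eight pairs of ten; of the 225 pairs whose gap is called in the gas phase, the order is kept in the conductor-like model of toluene by 211, turned round by none and too close to call for 14; this pair is one of those counted.

Where a further pair of the class comes in, what the gap is in the gas phase serves as the estimate in the conductor-like model of toluene, and 0.7 kcal/mol is what eight of ten keep within; a single barrier is another matter: its median move, 0.9 kcal/mol, is at least twice the gap's, 0.3 kcal/mol; these numbers are on the change of medium alone, not on how true the continuum model is.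

The gap of this pair moves by 0.6 kcal/mol, which lies within the 0.7 kcal/mol of eight in ten; the order of the two holds, with the ethyl member the lower in the gas phase as in the conductor-like model of toluene.

How often such an estimate holds was counted on some computed cases of the class; for further cases it may hold less often.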